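Which bonds have to be made and broken in `COC[C:5](C1CCC1)=[O+:1][BH3-:3]>>COC[C@@H:5](C1CCC1)[O:1][BH2:3]`?

The bond to make is H3-C5, and the bond to break is B3-H3. As drawn, from left to right, this step is a hydride shift from boron to carbon in the Lewis adduct of a borane and a carbonyl compound.

Let us read the left side of the arrow. It holds one molecule, a ketone whose oxygen, O1, is bonded to the boron atom B3. Three hydrogens stand on B3, and H3 is one of them. As drawn, O1 carries a formal positive charge and B3 a formal negative charge, and C5 is double-bonded to O1. C5, the atom that takes up H3, bears a cyclobutyl group and a methoxymethyl group beside O1. B3 and C5 are each bonded to O1, so the atom that gives up H3 and the atom that takes it up are linked through that oxygen.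

The right side also holds one molecule, an alkoxyborane, and every atom of the left side is found in it. C5-O1 drops to a single bond, and the former H3 stands on C5. The formal charges on O1 and B3 are gone, and two hydrogens stand on B3. With H3 in place, C5 is a stereocentre, and the product is drawn as one of its two mirror-image forms.

The class is one in which one molecule becomes another; a reaction energy here is the product side's energy less the reactant side's, taken between the reactant and the product, each at its lowest located minimum; everything here is at B3LYP-D3(BJ)/def2-SVP in the gas phase, the geometries and harmonic frequencies too; each species counts as an ideal gas at 1 atm, 298.15 K. This step's reaction energy: -31.8 kcal/mol in electronic energy, -29.6 kcal/mol in free energy; the correction is +2.2 kcal/mol. This correction is made of +2.4 kcal/mol in zero-point energy and thermal enthalpy and -0.2 kcal/mol in the entropy term. Across all classes, over 14,077 computed steps in which one molecule becomes another (none larger than 26 non-hydrogen atoms), the median correction is 0.0 kcal/mol, four in five from -1.7 kcal/mol to +2.8 kcal/mol; for any such step of a class not counted here the electronic reaction energy stands as the estimate; margin 2.8 kcal/mol. Among 253 counted steps of this class the median correction is +2.8 kcal/mol; +1.7 kcal/mol to +3.7 kcal/mol holds four in five; this step's own correction lies inside that range. On a further step of the class the estimate of the reaction energy in free energy is its electronic reaction energy plus 2.8 kcal/mol, give or take 1.1 kcal/mol (how far that range reaches from its median); what the margin covers is the correction's spread, not the error of a reaction energy. Worked on this step, the rule by the count of molecules keeps -31.8 kcal/mol; computed: -29.6 kcal/mol; 2.2 kcal/mol apart, inside the count's margin of 2.8 kcal/mol. The class's rule, worked likewise: -31.8 kcal/mol plus 2.8 kcal/mol gives -29.0 kcal/mol, 0.6 kcal/mol from the computed -29.6 kcal/mol, inside the class's margin of 1.1 kcal/mol; here the class's rule comes nearer.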